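Let us put the step on the board: `Br[C:7]#[N+:6][O-:8].CN(C)[C:4]#[C:2]C>>CN(C)[c:4]1[o:8][n:6][c:7](Br)[c:2]1C`. We start with what sits on the reacting atoms. C7 carries the bromine and is joined by a triple bond to N6, which bears a formal positive charge. N6 in turn holds O8, which bears a formal negative charge. So C7, N6 and O8 form a chain, with the bromine at the carbon end of it. In the other partner, C4 and C2 are joined by a triple bond. C4 carries the dimethylamino group and C2 carries a methyl group.

The step drawn here, read from left to right, is a 1,3-dipolar cycloaddition of a nitrile oxide to an alkyne.

Reading across the arrow, we see two bonds form, C7-C2 and O8-C4. The bromine stays on C7, the dimethylamino group stays on C4 and the methyl group stays on C2. The ring drawn on the right holds five atoms: C7, N6, O8, C4 and C2. N6 and O8 stay bonded to each other inside that ring, and the drawing there shows neither of them with a formal charge.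

Two conventions go up in the corner of the board. Unless the sentence names something else, read every energy as electronic energy at B3LYP-D3(BJ)/def2-SVP in the gas phase and every barrier as measured from the complex of the two partners. Also, by bond order is meant the Wiberg bond order in the IAO basis.

With the atoms labelled, we walk the path from the reactant end. Where on that path does the transition state lie? The transition state is reached at 14% of the stretch of the path in which the bonds change. The pairs to watch are C7 with C2 and O8 with C4: once 14% of the stretch of the path in which the bonds change lies behind, the electronic energy at B3LYP-D3(BJ)/def2-SVP in the gas phase has come to 7.8 kcal/mol above the complex of the two partners; C7-C2 measures 2.17 Å (bond order 0.30), O8-C4 measures 3.18 Å (0.08).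

How high is the barrier? The calculation gives a 7.8 kcal/mol barrier in electronic energy above the complex of the two partners at B3LYP-D3(BJ)/def2-SVP in the gas phase. Beside it stands a 13.4 kcal/mol barrier in electronic energy above the complex of the two partners at ωB97M-V/def2-TZVP//B3LYP-D3(BJ)/def2-SVP in the gas phase.

How far have the bond changes come at that saddle point? Judged by how far the bond changes have come at the transition state, 15% on average (under 40% early, over 60% late), the transition state is early; the per cent of the stretch says where it lies on the way, which is another measure. Which of the two new bonds has come further there? At the transition state, O8-C4 is less advanced than C7-C2.

Do C7-C2 and O8-C4 change together, or one after the other? Along the path C7-C2 changes before O8-C4. And where does each of them reach the midpoint of its change? C7-C2 reaches half of its change at 26% of the stretch of the path in which the bonds change, and O8-C4 reaches half of its change at 77% of that stretch. Along the path the bonds change in one stage.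

Now we turn to O8 and C4, and keep C7 and C2 in view: once 75% of the stretch of the path in which the bonds change lies behind, the electronic energy at B3LYP-D3(BJ)/def2-SVP in the gas phase has come to 37.2 kcal/mol below the complex of the two partners; C7-C2 measures 1.47 Å (bond order 1.07), O8-C4 measures 2.05 Å (0.51).

The path goes on beyond the point at 75% of that stretch: the energy there is still 48.2 kcal/mol above the minimum at the product end of the path. For the step as drawn we have a reaction energy of -85.4 kcal/mol in electronic energy between the minima at the two ends of the path at B3LYP-D3(BJ)/def2-SVP in the gas phase.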